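`[H]/N=[C:6](/C)[CH2:9]/[C:1](O)=[CH:4]\C`

Which of C6-C4 and C9-C6 has to be made and which has to be broken in `[H]/N=[C:6](/C)[CH2:9]/[C:1](O)=[CH:4]\C>>[H]/N=[C:6](/C)[C@H:4](C)[C:1](O)=[CH2:9]`? Steps of two public data sets, computed anew, with the same pattern of forming, breaking and order-changing bonds between the same elements make up its class.

C6-C4 is the bond to make. On the left, C6 and C4 are joined through C9 and C1 alone, with no link of their own. C9-C6 is the bond to break. Both sides hold the same atoms, so the step is an isomerisation.

What does the reactant hold at these atoms? It is an open chain with an imine and an enol, and one methylene carbon, C9, between them. C6 is the imine carbon: it bears a double bond to a nitrogen that carries one hydrogen, a methyl group, and C9. C1 is the enol carbon that bears the hydroxyl group, and its double bond runs to C4. C4 bears one hydrogen and a methyl group.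

Which atoms take part beyond those two bonds? C9-C1 and C1-C4 also change their order. At the saddle point C6, C9, C1 and C4 form a ring of four atoms.

What is new in the product? C9-C1 rises to a double bond and C1-C4 drops to a single bond, so the enol now ends in a methylene group at C9, with the hydroxyl group still on C1. C6 keeps its imine and its methyl group and bears C4 in place of C9. C4 is now a stereocentre as drawn, bearing C6, C1, a methyl group and one hydrogen.

Barriers from the minimum at the reactant end of the path, in electronic energy, in the gas phase, on geometries optimised at B3LYP-D3(BJ)/def2-SVP.

73.9 kcal/mol at M06-2X/def2-TZVP, 76.2 kcal/mol at ωB97M-V/def2-TZVP: this step's barrier moves by +2.3 kcal/mol between the two. For that change the class's median is +0.4 kcal/mol over 808 steps computed alike; eight of ten lie between -1.1 kcal/mol and +2.2 kcal/mol; this step lies over the upper end of that span. A small median move, +0.4 kcal/mol: what counts on a next step of this class computed alike is the allowance, 1.8 kcal/mol around the barrier at M06-2X/def2-TZVP with the median added: it held in eight of ten or more of these steps. On this step itself 73.9 kcal/mol with the median added gives 74.3 kcal/mol, 1.9 kcal/mol from the 76.2 kcal/mol at ωB97M-V/def2-TZVP: outside that allowance; with nothing added the two barriers lie 2.3 kcal/mol apart; this step is one of the 808 steps counted.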